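Which bonds change in the step `C=C[CH2:7][CH2:6][O:2][C:3](C)=[O:9]>>C=C[CH:7]=[CH2:6].C[C:3](=[O:2])[OH:9]`, and how high is its barrier?

One bond has to be made, H7-O9, and two have to be broken, H7-C7 and C6-O2. Three further bonds change their order: C7-C6 rises to a double bond, O2-C3 rises to a double bond, and C3-O9 drops to a single bond.

Reading the reactant `C=C[CH2:7][CH2:6][O:2][C:3](C)=[O:9]` along its chain locates these atoms. A vinyl group is attached to C7, a methylene carbon that bears H7. C7 is joined to C6, a second methylene carbon, and C6 carries the ester oxygen O2. O2 is bonded to C3, the carbonyl carbon, which also bears a methyl group, and C3 is double-bonded to the carbonyl oxygen O9. The atoms involved thus run H7, C7, C6, O2, C3, O9, and O9 is the atom that takes up H7.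

Now the bookkeeping, atom by atom. C7 gives H7 away, and C7-C6 rises to a double bond, which extends the vinyl group into the diene `C=C[CH:7]=[CH2:6]`. C6 parts with O2 in the same step, so no oxygen remains on the carbon chain. O2, a single-bonded ester oxygen in the reactant, ends as the carbonyl oxygen of the acid `C[C:3](=[O:2])[OH:9]`, and O9, the carbonyl oxygen in the reactant, ends as the hydroxyl oxygen carrying H7. The two oxygens exchange their roles around C3, while the methyl group on C3 stays as drawn.

Nothing is added from outside: the one reactant gives the two products, and H7, C7, C6, O2, C3 and O9 form a ring of six atoms at the saddle point of the step.

Energies are electronic, at B3LYP-D3(BJ)/def2-SVP; the barrier is counted from the minimum at the reactant end of the path; each number in a solvent rests on single points at the gas-phase geometries and is set against the gas phase; 0.5 kcal/mol or less counts as about the same. The calculation finds a barrier of 45.3 kcal/mol in the gas phase for this step. The conductor-like model raises the barrier by 0.1 kcal/mol in acetonitrile and leaves it unchanged to the tenth of a kcal/mol in toluene: both count as about the same as in the gas phase. SMD leaves the barrier unchanged to the tenth of a kcal/mol in acetonitrile and raises it by 0.1 kcal/mol in toluene: both count as about the same as in the gas phase. For each solvent the two continuum models, the conductor-like one and SMD, give barriers within 0.5 kcal/mol of each other. By charge is meant the IAO charge. The named atoms are H7, the chain carbons C7 and C6, and O2, C3 and O9 of the ester group as drawn, and the bonds that change at them are H7-O9, H7-C7, C6-O2, C7-C6, O2-C3 and C3-O9. The named atoms bear 0.35 e more charge, whatever its sign, at the transition state than at the reactant end of the path. Take 100 steps computed alike whose named atoms bear over 0.10 e more charge, signs aside, at the transition state: acetonitrile in the conductor-like model lowers the barrier in 64 of them, leaves it about the same in 20 and raises it in 16; this step is among the 20 with about the same barrier; in SMD acetonitrile leaves this step's barrier about the same.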